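In `C[C:8]1=[C:9](c2ccccc2F)[O:10][C:2](=[O:1])[C:5]1=[O:3]>>C[C:8]([C:9](c1ccccc1F)=[O:10])=[C:5]=[O:3].[C-:2]#[O+:1]` two bonds have to break, O10-C2 and C2-C5, and no new link between separate atoms has to form. All the other changes are changes of bond order between atoms that stay joined.

Start with the starting material as drawn. It is a five-membered ring, and going round it gives C8, C9, O10, C2 and C5. C8 carries a methyl group, C9 carries the fluorophenyl group, and the bond between these two carbons is drawn double. C2 is a carbonyl carbon bearing O1, and C5 is a carbonyl carbon bearing O3. The two carbonyl carbons are joined directly through C2-C5, and O10 ties C2 back to C9.

Now do the bookkeeping atom by atom. C2 is bonded to O10, C5 and O1. Cut O10-C2 and C2-C5 and its one remaining partner is O1, so these two atoms leave as carbon monoxide, and C2-O1 rises to a triple bond. O10 is then bonded to C9 alone, and O10-C9 rises to a double bond, which gives the aryl ketone of the product. C5 now holds O3 and C8. C5-C8 rises to a double bond, and C8-C9 drops to a single bond, so C8, C5 and O3 make up a ketene. What remains of the ring is the open chain O10, C9, C8, C5. The methyl group stays on C8 and the fluorophenyl group stays on C9. One cyclic molecule goes in, and the ketene `CC(=C=O)C(=O)c1ccccc1F` and carbon monoxide `[C-]#[O+]` come out.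

For anyone planning to use this fragmentation, the question is plain: how high is the barrier to pushing carbon monoxide out of this ring?

No structure was relaxed in a solvent: each number there rests on single points at the gas-phase geometries and is set against the gas phase; energies are electronic, at B3LYP-D3(BJ)/def2-SVP, the barrier counted from the minimum at the reactant end of the path; 0.5 kcal/mol or less counts as about the same. For this loss of carbon monoxide the calculation finds a barrier of 34.0 kcal/mol in the gas phase. For acetonitrile, the conductor-like model raises the barrier by 2.9 kcal/mol; SMD raises it by 4.3 kcal/mol. For toluene, the conductor-like model raises the barrier by 1.6 kcal/mol; SMD raises it by 2.8 kcal/mol. Acetonitrile leaves the barrier 1.3 kcal/mol above where toluene leaves it, both in the conductor-like model. The charges are IAO charges. The labelled atoms are the ring atoms C8, C9, O10, C2 and C5 and the carbonyl oxygens O1 and O3 as drawn: O10-C2 and C2-C5 break, O10-C9, C5-C8 and C2-O1 gain bond order, C8-C9 drops to a single bond, and C5-O3 is drawn double on both sides. At the transition state the labelled atoms bear about as much charge, signs aside, as at the reactant end of the path. Of every 100 steps computed alike whose labelled atoms bear about as much charge, signs aside, at the transition state, acetonitrile in the conductor-like model lowers the barrier in 47, leaves it about the same in 35 and raises it in 18: this step is one of the 18 with the higher barrier; in SMD acetonitrile raises this step's barrier.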